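A: The bonds at stake stand in the drawn step: `c1cc(ccc1C(C)(C)C)Oc1cc(-c2n(c(O)nc2)[CH:4]CCCC)ccc1.[CH:5](=[CH2:7])C#N>>C(#N)[CH:5][CH2:7][C@H:4](CCCC)n1c(-c2cccc(c2)Oc2ccc(cc2)C(C)(C)C)cnc1O`. C4-C7 is the new bond, C7-C5 becomes single, and no bond is drawn as breaking.

B: What sits on the reacting atoms?

A: C4 carries a hydrogen, a butyl chain and a nitrogen of a five-membered ring with two nitrogens. That ring has a hydroxyl group on the carbon between its nitrogens and a substituted phenyl ring on the carbon next to the nitrogen bonded to C4. C5 carries a hydrogen and the cyano group, and C7 is the methylene end. C4 is the radical carbon in the reactant, and in the product that role lies on C5.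

B: What class of step is that?

A: The step is an addition of a carbon radical to an alkene bearing an acceptor group.

B: At the saddle point, what separates C4 from C7, and what has become of C7-C5?

A: The calculation returns C4-C7 of length 2.27 Å at the saddle and C7-C5 measuring 1.36 Å in the transition structure.

B: And the pictures on either side?

A: Beside those stand C7-C5 measuring 1.33 Å in the path's first minimum and C7-C5 measuring 1.49 Å at the end of the path. The new bond shows C4-C7 measuring 1.54 Å at the path's end.

B: How high does the barrier lie, and where does the step finish?

A: For the energies, numbers mean gas-phase free energy (298 K, 1 atm, Grimme's treatment of low modes), counted from the partners' complex. The source of the energies and structures is OrbMol v2, a neural network potential. The step has a barrier of 6.5 kcal/mol. On the product side stands a reaction energy that comes to -21.2 kcal/mol from start to end of the path. The start is one located arrangement of the partners, in one conformer, which need not be the lowest. The potential stands in for ωB97M-V with def2-TZVPD.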